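In `FC(F)(F)[C+]([CH:9]=[CH2:3])[C:1](C(F)(F)F)=[CH2:7]>>FC(F)(F)C1=[C:1](C(F)(F)F)[CH2:7][CH2:3][CH+:9]1`, C3-C7 is the bond to be made, while C3-C9 and C1-C7 are the double bonds that each drop to a single bond; no bond is broken outright. As drawn, from left to right, this step is a 4 pi electrocyclic ring closure of a pentadienyl cation.

What is the reactant? It is an open chain of five carbons with no ring, running C3, C9, an unlabelled central carbon, C1 and C7. The central carbon bears the formal positive charge, a trifluoromethyl group and no hydrogen. On one side of it stands a vinyl arm, in which C9 bears one hydrogen and C3 bears two. On the other side stands C1, which bears the other trifluoromethyl group and no hydrogen, and C7 is its methylene end.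

What sits at the atoms that have to meet? C3 and C7 are both methylene ends, each with two hydrogens and one carbon neighbour. Neither bears a trifluoromethyl group: both of those groups stand on interior atoms of the chain, on the central carbon and on C1.

What is new in the product? In `FC(F)(F)C1=[C:1](C(F)(F)F)[CH2:7][CH2:3][CH+:9]1`, C3-C7 closes a five-membered ring of carbons, and C3 and C7 are now neighbouring methylene groups in that ring. The ring double bond lies between C1 and the unlabelled carbon, each with its trifluoromethyl group. The formal positive charge now stands on C9, which bears one hydrogen.

Barriers from the reactant at its lowest located minimum, in electronic energy, in the gas phase, on geometries optimised at B3LYP-D3(BJ)/def2-SVP.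

The barrier of this step: 3.2 kcal/mol at B3LYP-D3(BJ)/def2-SVP; 2.8 kcal/mol at B3LYP-D3(BJ)/def2-TZVP; the move, -0.4 kcal/mol.

Its class, 188 steps computed alike, has a median of 0.0 kcal/mol for that change, with eight of ten from -0.8 kcal/mol to +0.4 kcal/mol: this step lies inside that span.

The class's median move, 0.0 kcal/mol, is small: what counts on a next step of this class computed alike is the allowance: the barrier at B3LYP-D3(BJ)/def2-SVP with the median added came within 0.8 kcal/mol of the barrier at B3LYP-D3(BJ)/def2-TZVP in eight of ten or more of these steps.

For this step the sum is 3.2 kcal/mol and the barrier at B3LYP-D3(BJ)/def2-TZVP 2.8 kcal/mol: 0.4 kcal/mol apart, within the allowance; taken as it is, the barrier at B3LYP-D3(BJ)/def2-SVP misses that at B3LYP-D3(BJ)/def2-TZVP by 0.4 kcal/mol; this step is one of the 188 steps counted.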